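The step is drawn as `C[C:8](F)=[C:4]=O.C[C:1]1=[CH:3]C1>>C[C@:8]1(F)[C:4](=O)[C@H:3]2C[C@@:1]12C`. As drawn, from left to right, this step is a [2+2] cycloaddition of a ketene with an alkene to a cyclobutanone. In the ketene, C8 carries a methyl group and a fluorine atom and is doubly bonded to C4, which bears the oxygen atom. The alkene is a three-membered carbon ring with its double bond between C1 and C3: C1 carries a methyl group, C3 a hydrogen atom, and a methylene carbon is bonded to both. Two new bonds join the molecules: C8-C1 forms and C4-C3 forms. C8-C4 drops to a single bond, and C3-C1 drops to a single bond. In the product, the four-membered ring of C8, C4, C3 and C1 shares C3-C1 with the three-membered ring. Each barrier stands above the separated molecules; barriers are told in electronic energy, at B3LYP-D3(BJ)/def2-SVP; nothing was optimised in a solvent model: the gas-phase geometries are kept, and the energy in such a model is computed on them as they are. For this step a barrier of 4.7 kcal/mol in the gas phase stands beside one of 3.8 kcal/mol in a conductor-like polarizable continuum model of toluene, a shift of -0.9 kcal/mol with the change of medium. With 79 steps of this class counted, the barrier shifts by a median of -1.7 kcal/mol, in eight of ten steps by -3.1 kcal/mol to -0.9 kcal/mol; this step, itself counted, lies at the upper edge of that span. Turning to a further step of this class, take 1.7 kcal/mol off the value in the gas phase, and the result estimates that step's barrier in the conductor-like model of toluene, the margin being 1.4 kcal/mol, the span's greatest distance from the median; the margin is on the shift alone, not on how true the continuum model is; the margin of this class is larger than half of its median shift (1.4 kcal/mol against 1.7 kcal/mol): in eight of ten counted steps the barrier shifts the same way, by -3.1 kcal/mol at one end and -0.9 kcal/mol at the other. Carried out on this step, the rule gives 4.7 kcal/mol less 1.7 kcal/mol, that is 3.0 kcal/mol, and the calculation in the conductor-like model of toluene has 3.8 kcal/mol, and that leaves 0.8 kcal/mol, inside the margin; had nothing been taken off, 0.9 kcal/mol would lie between the two.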